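A: `[H]/N=C1/C[CH2:3][O:8]1>>[H][H].[H]/N=C1/C[C-:3]=[O+:8]1` and `O=[C:9]1CC[N:10]1[CH3:7]>>O=[C:9]1CC[NH+:10]1[CH2-:7]`: these are the first reaction and the second reaction, taken in that order.
B: Begin with the first reaction. What goes in?
A: One molecule, `[H]/N=C1/C[CH2:3][O:8]1`. It is a four-membered ring made of one oxygen and three carbons. One ring carbon beside the oxygen bears a double bond to a nitrogen outside the ring, and that nitrogen carries one hydrogen. The remaining two ring carbons are methylene groups, one of them bonded to the oxygen.
B: Which of the two methylene groups reacts?
A: The one on oxygen. That carbon is C3, its two hydrogens are H3a and H3b, and the ring oxygen is O8.
B: And which bonds change?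
A: C3-H3a breaks and C3-H3b breaks. H3a-H3b forms, and the two hydrogens depart as `[H][H]`. C3-O8 rises to a double bond.
B: What remains of the ring?
A: `[H]/N=C1/C[C-:3]=[O+:8]1`. The ring is kept, and the imine group and the other methylene group are drawn unchanged. C3 now bears no hydrogen and a formal negative charge, and O8 bears a formal positive charge.
B: What shape does the transition state have?
A: Three of the four named atoms form a ring there, namely C3, H3a and H3b. C3-O8, which gains double-bond character, lies outside that ring.
B: How high is the barrier, and how is it counted?
A: The level is ωB97M-V/def2-TZVP on geometries from B3LYP-D3(BJ)/def2-SVP in the gas phase throughout; each barrier is counted from the minimum at the reactant end of the path. The frequencies at B3LYP-D3(BJ)/def2-SVP give the zero-point and thermal terms; the temperature is 298.15 K. For the first reaction, in kcal/mol: 98.3 in electronic energy, 91.3 with zero-point energy, 91.5 as an enthalpy, 91.2 as a free energy (harmonic, 1 atm), 91.2 as a free energy (low modes after Grimme, 1 M).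
B: Now the second reaction. What goes in there?
A: Again one molecule, `O=[C:9]1CC[N:10]1[CH3:7]`. It too is a four-membered ring, here of one nitrogen and three carbons. One carbon beside the nitrogen is a carbonyl carbon, with its oxygen outside the ring, and the two others are methylene groups. The nitrogen carries a methyl group.
B: Where do the labels sit?
A: The ring nitrogen is N10, the carbonyl carbon is C9, the methyl carbon is C7, and H7 is one of the methyl hydrogens.
B: Which bonds change as drawn?
A: C7-H7 breaks and N10-H7 forms. The hydrogen moves from the methyl carbon to the nitrogen next to it.
B: What is there at the end?
A: One molecule still, `O=[C:9]1CC[NH+:10]1[CH2-:7]`. N10 now has four bonds and a formal positive charge. C7 is a methylene end with a formal negative charge, and it stays attached to N10. C9 is drawn with the same bonds on both sides of the arrow, and the ring and the carbonyl group are kept.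
B: And the barrier of this hydrogen shift?
A: From electronic energy to free energy, the second reaction's barrier in kcal/mol reads 95.3, 91.2 (zero-point energy added), 91.4 (enthalpy), 91.1 (free energy, harmonic, 1 atm), 91.2 (free energy, low modes after Grimme, 1 M).
B: Put the two side by side. In what do they differ, and in what are they alike?
A: The first reaction turns one molecule into two, the second reaction one into one; in both a hydrogen is among the atoms whose bonds form or break.
B: What else do the drawings show?
A: Each reactant is a four-membered ring with one heteroatom, and in each a ring carbon beside that heteroatom bears a double bond to an atom outside the ring. Each product side holds a carbon with a formal negative charge bonded to a heteroatom with a formal positive charge. The heteroatom is oxygen in the first reaction and nitrogen in the second reaction. In the first reaction the reacting carbon is a ring member and gives up both its hydrogens; in the second reaction it is a methyl carbon outside the ring and gives up one. The hydrogens of the first reaction end bonded to each other in a separate molecule; the hydrogen of the second reaction ends on nitrogen, within the same molecule. The first reaction draws a new double bond between carbon and heteroatom; the second reaction draws that link single at both ends.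
B: What does zero-point energy do to each barrier?
A: Adding zero-point energy moves the first reaction's barrier by -7.0 kcal/mol and the second reaction's by -4.1 kcal/mol: the first reaction's step is the lower by 2.9 kcal/mol.
B: And the step from enthalpy to free energy?
A: From enthalpy to free energy (harmonic, 1 atm) the first reaction's barrier shifts by -0.3 kcal/mol and the second's by -0.3 kcal/mol: the two steps are about the same.
B: Where do the two zero-point steps stand among other computed reactions of their kinds?
A: -7.0 kcal/mol is the first reaction's zero-point step; the 1,588 computed reactions in which one molecule ends as more have a median of -4.2 kcal/mol, with the first tenth at -6.1 kcal/mol and the last at -2.3 kcal/mol: it lies below the first. -4.1 kcal/mol is the second reaction's zero-point step; the 5,363 computed reactions in which one molecule stays one have a median of -2.2 kcal/mol, with the first tenth at -3.9 kcal/mol and the last at -0.9 kcal/mol: it lies below the first.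
B: What does the change of standard state do?
A: From 1 atm to 1 M neither free-energy barrier moves: in each reaction one species becomes one saddle point.
B: How do the two barriers stand to each other at the two ends of the series?
A: The first reaction's barrier is the higher by 3.0 kcal/mol in electronic energy; in free energy (low modes after Grimme, 1 M) nothing is left of the gap: the two are equal.
B: Is there a count over pairs of this kind?
A: As in 73 of 100 pairs of this kind, the reaction whose molecule ends as more has the lower zero-point step.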